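Start from `CO[C:8](=O)[C@@:3]1(C)[CH:5]=[CH:7][C:2](c2ccccc2Cl)=[CH:9]1`: when its ester group moves, which neighbouring ring carbon takes it up?

Read the drawing slowly. The ring has five atoms. Walking round it, one meets C3, C5, C7, C2 and C9, and then C3 again. C3 is the one ring atom with four single bonds: it holds a methyl group and the ester group, whose carbonyl carbon is C8. The two ring double bonds are C5-C7 and C2-C9, and a chlorophenyl ring stands on C2. C3 has two ring neighbours, C5 and C9. Each of them carries one hydrogen, and each is the end of a double bond. The ester group therefore has two places to go, and on both routes C8-C3 breaks. The two places are told apart by their surroundings: C9 is bonded directly to C2, whereas C5 has C7 between itself and C2.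

Call the move to C9 the shift towards the group, the group here being the chlorophenyl ring: `CO[C:8](=O)[C@@:3]1(C)[CH:5]=[CH:7][C:2](c2ccccc2Cl)=[CH:9]1>>CO[C:8](=O)[C@H:9]1[C:3](C)=[CH:5][CH:7]=[C:2]1c1ccccc1Cl`. C8-C9 forms and C8-C3 breaks. In the ring, C3-C5 rises to a double bond and C2-C7 rises to a double bond, while C9-C2 drops to a single bond and C7-C5 drops to a single bond. The result is `CO[C:8](=O)[C@H:9]1[C:3](C)=[CH:5][CH:7]=[C:2]1c1ccccc1Cl`, with the ester group and a hydrogen on C9.

Call the move to C5 the shift to the remote carbon: `CO[C:8](=O)[C@@:3]1(C)[CH:5]=[CH:7][C:2](c2ccccc2Cl)=[CH:9]1>>CO[C:8](=O)[C@@H:5]1[C:3](C)=[CH:9][C:2](c2ccccc2Cl)=[CH:7]1`. Here C8-C5 forms and C8-C3 breaks. C3-C9 rises to a double bond and C7-C2 rises to a double bond, while C5-C7 drops to a single bond and C2-C9 drops to a single bond. The result is `CO[C:8](=O)[C@H:5]1[CH:7]=[C:2](c2ccccc2Cl)[CH:9]=[C:3]1C`, with the ester group and a hydrogen on C5.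

Same starting ring, same bond broken, two different bonds made. That leaves several open questions. Which shift comes to the smaller barrier, and by how much? How evenly does each one trade the old bond for the new one? Where on the path does each saddle point stand? And what separates the two saddle points?

Two conventions come in here. Charges are IAO charges and bond orders are Wiberg bond orders in the IAO basis, at B3LYP-D3(BJ)/def2-SVP. For the energies, what follows is electronic energy at ωB97M-V/def2-TZVP on geometries from B3LYP-D3(BJ)/def2-SVP in the gas phase wherever nothing else is named, with each barrier counted from the reactant at its lowest located minimum.

Now the barriers, both counted from the one reactant. In the calculation, going from the shift towards the group path to the shift to the remote carbon path raises the barrier in electronic energy above the reactant at its lowest located minimum at ωB97M-V/def2-TZVP//B3LYP-D3(BJ)/def2-SVP in the gas phase by 2.5 kcal/mol, from 28.7 kcal/mol to 31.2 kcal/mol. The verdict on the fork is plain: the shift towards the group path is favoured over the shift to the remote carbon path, of the paths computed.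

Now the saddle points, one question at a time. On the shift towards the group, C8 is passing from C3 to C9, and the question is how the two bonds share the change. At the transition state of the shift towards the group path, C8-C3 and C8-C9 are about equally far along. Is the trade as even on the shift to the remote carbon? The synchronicity at the transition state of the shift to the remote carbon path, 0.91, is smaller than that at the transition state of the shift towards the group path, 0.97.

How far along its path does each saddle point stand? The transition state is central in both paths. And the state of the shifting carbon and the two bonds it is changing? The two paths are about the same in the mean share of their change in bond order that the two forming and breaking bonds have made, the charge on C8 and the charge on C3, all at the transition state.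

That leaves the ring carbon taking up the ester group. It shows a charge of -0.14 e on C9 at the transition state of the shift towards the group path, and its counterpart shows a charge of -0.15 e on C5 at the transition state of the shift to the remote carbon path.

What about the two products themselves? The reaction energy in electronic energy between the separate, relaxed molecules of the two sides at ωB97M-V/def2-TZVP//B3LYP-D3(BJ)/def2-SVP in the gas phase on the shift towards the group path, -3.2 kcal/mol, and that on the shift to the remote carbon path, -3.0 kcal/mol, are about the same.

The method that built the geometries gives its own view of the fork. The barrier in electronic energy above the reactant at its lowest located minimum at B3LYP-D3(BJ)/def2-SVP in the gas phase on the shift to the remote carbon path, 28.9 kcal/mol, is higher than that on the shift towards the group path, 25.1 kcal/mol.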